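`O=S(=O)(c1ccccc1)/[CH:5]=[CH:4]/[CH:7]=[CH2:2].N#C[C:6]#[CH:3]>>N#C[C:6]1=[CH:3][CH2:2][CH:7]=[CH:4][C@H:5]1S(=O)(=O)c1ccccc1`

`CC/[CH:5]=[CH:4]/[CH:7]=[CH2:2].N#C[C:6]#[CH:3]>>CC[C@@H:5]1[CH:4]=[CH:7][CH2:2][CH:3]=[C:6]1C#N`

As drawn, from left to right, either reaction is a Diels-Alder reaction with an alkyne as the dienophile.

Same in both: the alkyne, with a cyano group on C6 and a hydrogen on C3, and the four-carbon diene chain running C2, C7, C4, C5, with a methylene end at C2. The phenylsulfonyl member and the ethyl member make the same bond changes. Two bonds form: C2-C3 and C5-C6. No bond breaks. C2-C7 drops to a single bond, C4-C5 drops to a single bond, and C7-C4 rises to a double bond. C3-C6, a triple bond in the alkyne, is a double bond in the product.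

The one thing changed is the group on C5. In the phenylsulfonyl member, C5 is bonded to a sulfur that carries two oxygens and a phenyl ring. In the ethyl member, C5 is bonded to the methylene carbon of a two-carbon chain. Either way, the group sits directly on an atom that takes on a new bond, at one end of the diene, while C2 at the other end carries only hydrogens.

Each product is a six-membered carbon ring with two double bonds, C3-C6 and C7-C4, with C2 between them on one side and C5 on the other. C5 is now a stereocentre carrying a hydrogen and the varied group, right next to C6 with its cyano group.

Which barrier is the lower is said only for gaps over 1.0 kcal/mol; a barrier means, for both members, the height above the separated molecules; each structure is the one optimised in the gas phase, with the solvent model added by a single-point calculation; the numbers compared are electronic energies at B3LYP-D3(BJ)/def2-SVP.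

In the gas phase, the phenylsulfonyl member has a barrier of 14.9 kcal/mol and the ethyl member one of 10.2 kcal/mol; between the two lies a gap of 4.7 kcal/mol, the ethyl member being the lower.

The phenylsulfonyl member comes to a barrier of 15.0 kcal/mol in a conductor-like polarizable continuum model of toluene, the ethyl member to one of 10.1 kcal/mol; the gap is 4.9 kcal/mol, and the lower barrier is the ethyl member's.

With the change of medium the phenylsulfonyl member's barrier moves by +0.1 kcal/mol and the ethyl member's by -0.1 kcal/mol; the gap, the ethyl member's barrier less the phenylsulfonyl member's, goes from -4.7 kcal/mol to -4.9 kcal/mol: a move of 0.2 kcal/mol.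

Among 210 counted pairs that 233 reactions of the class form, the sizes of the moves have these medians: 0.3 kcal/mol for a barrier, 0.2 kcal/mol for a gap; for eight of ten gaps the move is 0.5 kcal/mol or less; the order that is called in the gas phase, in 135 pairs, stands in the conductor-like model of toluene in 126, is turned round in none and is too close to call in 9; this pair is among those counted.

When a further pair of the class is taken up, what the gap is in the gas phase serves as the estimate in the conductor-like model of toluene, and eight of ten stay within 0.5 kcal/mol of that; a barrier by itself moves by 0.3 kcal/mol in the median, more than a gap (0.2 kcal/mol) but less than twice as far; the 0.5 kcal/mol comes from the spread of the gaps' moves and says nothing of the error of the continuum model.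

This pair's gap moves by 0.2 kcal/mol, within the allowance of 0.5 kcal/mol; the ethyl member has the lower barrier in the gas phase and in the conductor-like model of toluene alike: the order holds.

How often such an estimate holds was counted on some computed cases of the class; for further cases it may hold less often.

B3LYP-D3(BJ)/def2-SVP puts the gas-phase barriers too low: on the same geometries ωB97M-V/def2-TZVP gives 24.4 kcal/mol for the phenylsulfonyl member and 18.4 kcal/mol for the ethyl member.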